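Groups around the reacting atoms, as drawn in `C(=O)(N[C@@H]1C[C@H](CC1)Oc1ccc(cc1)C(F)(F)F)N(C[CH:2]=[CH2:3])c1cc(C(F)(F)F)cc(C#N)[c:7]1>>N#Cc1cc(C(F)(F)F)cc2[c:7]1[CH2:3][CH:2]CN2C(=O)N[C@@H]1C[C@H](CC1)Oc1ccc(cc1)C(F)(F)F`. C7 is a ring carbon carrying the unpaired electron, flanked by the carbon with the urea nitrogen and the carbon with the cyano group. The trifluoromethyl group stands opposite C7 on that ring. C3 is the terminal methylene of the allyl group on the urea nitrogen, and C2 is its neighbour. The other urea nitrogen carries a cyclopentyl ring bearing an aryloxy group.

Read left to right, the step is a six-membered ring closure by an aryl radical onto an allyl group. One bond forms, C3-C7, and C3-C2 drops to a single bond. In the product the unpaired electron is drawn on C2.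

The forecaster reasoned that an aryl radical would be very reactive, with the unpaired electron in a high-energy sigma orbital. It expected the swap of an alkene pi bond for a strong carbon-carbon bond to be strongly exothermic, so the transition state should be early, with a long forming bond. The forecaster thought the cyano and trifluoromethyl groups would help slightly by making the radical more electrophilic. It expected the tether to pay for bending and for rotating out of the preferred urea-aryl arrangement, which should cost some energy. The forecaster assumed that freezing the allyl rotors would add an entropic penalty to the free energy.

Now the geometries. The alkene comes with C3-C2 at 1.32 Å at the reactant end of the path. The saddle point shows a C3-C7 separation of 2.37 Å in the transition structure, alongside C3-C2 at 1.34 Å in the transition state. For the new bond, the forecast of 2.32 Å for C3-C7 is 0.05 Å shorter than the calculated value. The closed ring has C3-C7 of length 1.51 Å at the product end, alongside C3-C2 at 1.49 Å at the path's end.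

How large is the barrier? The measure is gas-phase free energy (298 K, 1 atm, low modes treated after Grimme), from the path's first minimum. The neural network potential OrbMol v2 supplied the energies and geometries. This step has a 2.6 kcal/mol barrier. The blind guess of 8.5 kcal/mol for the barrier lies 5.9 kcal/mol over the calculated value. The step comes with a reaction energy of -41.2 kcal/mol, between the minima at either end. The path was traced from a single starting conformer. The potential mimics ωB97M-V with def2-TZVPD.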